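`[Cl:4][c:3]1cc(c[cH:2][c:10]1-[c:9]1[c:7]([CH2:6]N)c(C)nc(C(=O)N)[cH:1]1)Cl`

I start at the methyl group on the pyridine ring. I step to the ring nitrogen. Then comes the carbon with the carboxamide. Then C1, then C9. From C9 a single bond runs out to C10 of a benzene ring with chlorines on it. That bond is my moving part. I hold the rest of the drawing still and watch that bond. The step is the passage of two linked aromatic rings through one plane. Around C10-C9, C7 bears a methylene carbon, C1 bears a hydrogen, C3 bears a chlorine and C2 bears a hydrogen. Both geometries and energies are those of OrbMol v2, a neural network potential.

The forecaster reasoned that this flat form was the kinder of the two passages, because the large groups sat on opposite edges and never met. Even so, the forecaster saw two contacts arriving at once, the chlorine against H1 and H2 against the aminomethyl carbon, much as in a biphenyl passing in the anti sense with one chlorine and one alkyl group. The forecaster pictured the saddle easing this by bending the outward bonds, stretching C9-C10 and buckling the rings a little. The ring methyl, it judged, would buttress the aminomethyl group and keep it from leaning away, adding some cost, while the carboxamide gave H1 a weaker backing. It gave the loss of conjugation little weight, as the rings began almost at right angles and the flat form repaid only a small offset. It also allowed that a weak attraction between the amine and the chlorine-bearing ring might steady the starting form and add a little to the barrier. On these grounds it settled on a moderate barrier and a starting twist not quite at a right angle.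

I open the geometry first. At the transition state the angle between the two ring planes comes to 7°; it is about 70° before the turn and about 80° after the turn. The forecast of 78° for the twist at the start was about 8° too wide. At the saddle point C3 faces C1 and C2 faces C7. The torsion angle C3-C10-C9-C7 is 173° in the transition state. Now I walk the edges. Where C3 passes C1, Cl4···H1 closes to 2.25 Å at the saddle. On the edge where C2 faces C7, the closest contact at the transition state is H2···H6 at 1.82 Å. Then I look at the moving bond and its neighbours. C10-C9 passes from 1.49 Å before the turn to 1.51 Å at the transition state and to 1.49 Å after the turn. The angle C10-C9-C7 is 122° before the turn, 126° in the transition structure and 121° after the turn. The potential imitates ωB97M-V/def2-TZVPD. I turn to the energy. Barriers count from the starting minimum, as gas-phase electronic energy. The path crosses a saddle point 18.9 kcal/mol above the start. The path was traced from a single starting conformer. The guess for the barrier, 17.0 kcal/mol, ended up 1.9 kcal/mol too low. The end lies at 0.8 kcal/mol against the start, which counts as level. I note one limit. A second flat form, C3 beside C7, was left out.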